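`CCC(=O)[C:2]1=[C:8](C)[CH2:4][C:1](=[O:5])[CH2:3]1`

How do I read this step, and what margin should I keep on a further step of its kind?

Start from the drawing, where the ring carbonyl carbon C1 stands between two methylene groups, C3 and C4: `CCC(=O)[C:2]1=[C:8](C)[CH2:4][C:1](=[O:5])[CH2:3]1>>CCC(=O)[C:2]([C:8](C)=[CH2:4])=[CH2:3].[C-:1]#[O+:5]`. As drawn, from left to right, this step is a cheletropic loss of carbon monoxide from a cyclic ketone to a diene.

The reactant is a five-membered cyclic ketone with one double bond in its ring. That double bond joins C2 and C8; C2 is bonded to C3, and C8 to C4. C2 bears a propanoyl group, and C8 bears a methyl group. Two bonds break, C4-C1 and C3-C1, and both belong to the carbonyl carbon, which is left with O5 alone as its partner. No pair of atoms is newly joined; the other changes lie in bonds already present. Then C2-C3 rises to a double bond, C4-C8 rises to a double bond, and C8-C2 drops to a single bond. The product side holds two molecules. One is the open-chain diene, whose two double bonds end in the methylene carbons C3 and C4. The other is carbon monoxide, made of C1 and O5, drawn with a triple bond between them, a formal negative charge on C1 and a formal positive charge on O5.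

Only the level of the energy changes: the geometries are those of B3LYP-D3(BJ)/def2-SVP; all energies are electronic energies in the gas phase; reaction energies are differences between the separate, relaxed molecules of the two sides. This step's reaction energy reads 32.4 kcal/mol at B3LYP/def2-SVP and 35.5 kcal/mol at B3LYP-D3(BJ)/def2-SVP: a shift of +3.1 kcal/mol. Over 454 counted steps of this class, the shift has a median of +3.7 kcal/mol, eight of ten from +2.7 kcal/mol to +4.2 kcal/mol; this step is among those counted and lies inside that span. As to a further step of the class, its reaction energy at B3LYP/def2-SVP plus 3.7 kcal/mol stands for the one at B3LYP-D3(BJ)/def2-SVP, with a margin of 1.0 kcal/mol, that span's farthest reach from its median; that margin is on the change of level alone. Worked on this step, 32.4 kcal/mol plus 3.7 kcal/mol makes 36.1 kcal/mol; the value computed at B3LYP-D3(BJ)/def2-SVP is 35.5 kcal/mol, a gap of 0.6 kcal/mol, inside the margin. This step's reaction energy is better taken from ωB97M-V/def2-TZVP, which on the same geometries gives +28.5 kcal/mol.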